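Let us start with what is on the board: `C=CC[N:7]=[N+:9]=[N-:3].c1cc(C[C:8]#[CH:2])co1>>C=CC[n:7]1[n:9][n:3][cH:2][c:8]1Cc1ccoc1`. N7 carries a three-carbon chain that ends in a carbon-carbon double bond. N9 sits between N7 and N3, with a formal plus charge on N9 and a formal minus charge on N3. On the other partner, C8 and C2 are joined by a triple bond. C2 carries its one hydrogen, and C8 carries a methylene group that links it to a five-membered ring holding one oxygen.

Two bonds must form, N7-C8 and N3-C2. In the product, N7, N9, N3, C2 and C8 make up a new five-membered ring, and the chain on N7 and the methylene group on C8 stand on neighbouring ring atoms. The step drawn here, read from left to right, is a 1,3-dipolar cycloaddition of an azide to an alkyne.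

The reacting atoms at the saddle point form a ring of five atoms. We have the saddle point and the minima on both sides as optimised at B3LYP-D3(BJ)/def2-SVP, and each other level on our board is a single point on those structures. What barrier does the optimising level give? What do the single points give, and how far does each stand from that first number?

For what comes next, the setting, unless another is named: electronic energy, B3LYP-D3(BJ)/def2-SVP, the gas phase, with a barrier measured from the separated molecules. Taking the climb to the saddle point, the barrier in electronic energy above the separated molecules in the gas phase, always with the saddle point and the minima on both sides as optimised at B3LYP-D3(BJ)/def2-SVP, comes to 10.9 kcal/mol at B3LYP-D3(BJ)/def2-SVP, 20.2 kcal/mol at B3LYP/6-31G(d), 16.0 kcal/mol at B3LYP-D3(BJ)/def2-TZVP, 20.2 kcal/mol at M06-2X/def2-TZVP, 17.2 kcal/mol at ωB97X-D/6-311+G(d,p) and 19.8 kcal/mol at ωB97X-D/def2-TZVP.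

Now the product side, against the two starting molecules. The optimising level gives a -78.1 kcal/mol reaction energy in electronic energy between the separate, relaxed molecules of the two sides at B3LYP-D3(BJ)/def2-SVP in the gas phase. The opening pair of single points on our list has a -71.2 kcal/mol reaction energy in electronic energy between the separate, relaxed molecules of the two sides at B3LYP/6-31G(d)//B3LYP-D3(BJ)/def2-SVP in the gas phase and a -69.5 kcal/mol reaction energy in electronic energy between the separate, relaxed molecules of the two sides at B3LYP-D3(BJ)/def2-TZVP//B3LYP-D3(BJ)/def2-SVP in the gas phase. The third on the list has a -73.8 kcal/mol reaction energy in electronic energy between the separate, relaxed molecules of the two sides at M06-2X/def2-TZVP//B3LYP-D3(BJ)/def2-SVP in the gas phase. The pair that remain have a -79.3 kcal/mol reaction energy in electronic energy between the separate, relaxed molecules of the two sides at ωB97X-D/6-311+G(d,p)//B3LYP-D3(BJ)/def2-SVP in the gas phase and a -76.8 kcal/mol reaction energy in electronic energy between the separate, relaxed molecules of the two sides at ωB97X-D/def2-TZVP//B3LYP-D3(BJ)/def2-SVP in the gas phase.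

We return to the barrier and hold each single point against the optimising level, in the same order of names. Going from B3LYP-D3(BJ)/def2-SVP to B3LYP/6-31G(d)//B3LYP-D3(BJ)/def2-SVP, in electronic energy in the gas phase, raises the barrier, counted from the separated molecules, by 9.3 kcal/mol. Next on the board, going from B3LYP-D3(BJ)/def2-SVP to B3LYP-D3(BJ)/def2-TZVP//B3LYP-D3(BJ)/def2-SVP, in electronic energy in the gas phase, raises the barrier, counted from the separated molecules, by 5.1 kcal/mol. For the third name, going from B3LYP-D3(BJ)/def2-SVP to M06-2X/def2-TZVP//B3LYP-D3(BJ)/def2-SVP, in electronic energy in the gas phase, raises the barrier, counted from the separated molecules, by 9.3 kcal/mol. That leaves two entries, and here going from B3LYP-D3(BJ)/def2-SVP to ωB97X-D/6-311+G(d,p)//B3LYP-D3(BJ)/def2-SVP, in electronic energy in the gas phase, raises the barrier, counted from the separated molecules, by 6.3 kcal/mol, while going from B3LYP-D3(BJ)/def2-SVP to ωB97X-D/def2-TZVP//B3LYP-D3(BJ)/def2-SVP, in electronic energy in the gas phase, raises the barrier, counted from the separated molecules, by 8.9 kcal/mol.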